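`C[C:2](=[S:8])[O:5][c:6]1ccc(Oc2ccccc2)cc1`

A: One position varies here: the ring carbon para to C6 on the aryl ring. Seven groups are tried there: phenoxy, 3-cyanophenyl, 4-bromophenyl, cyclopropyl, pentafluorophenyl, 3,5-difluorophenyl and 2-chlorophenyl.

B: And the reaction they share?

A: Take the phenoxy member as drawn: `C[C:2](=[S:8])[O:5][c:6]1ccc(Oc2ccccc2)cc1>>C[C:2]([S:8][c:6]1ccc(Oc2ccccc2)cc1)=[O:5]`. The aryl ring moves from oxygen to sulfur. C6-S8 forms and C6-O5 breaks. O5-C2 rises to a double bond. C2-S8 drops to a single bond. The same labels serve in all seven members.

B: Where does the varied group stand relative to those atoms?

A: Across the ring from C6. None of the seven groups is bonded to C2, O5, S8 or C6. In every member O5 gives up the aryl ring and S8 takes it up, and the methyl group on C2 stays as it is. The difference lies at the far side of the ring, as in `CC(=S)Oc1ccc(C2CC2)cc1` and `CC(=S)Oc1ccc(-c2c(F)c(F)c(F)c(F)c2F)cc1`.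

B: How do you sort the seven, going by the drawings alone?

A: By the atom that links the group to the ring. In the phenoxy member that atom is oxygen, and a bare benzene ring lies beyond it. In the other six it is carbon. The cyclopropyl member has a saturated three-membered ring there. The remaining five have a benzene ring bonded directly, and they differ in what that outer ring bears and where.

B: Go through those five.

A: The 3-cyanophenyl member has a cyano group meta to the bond between the rings, as in `CC(=S)Oc1ccc(-c2cccc(C#N)c2)cc1`. The 4-bromophenyl member has bromine para to that bond, and the 2-chlorophenyl member has chlorine ortho to it. The 3,5-difluorophenyl member has fluorine at both meta positions. The pentafluorophenyl member has fluorine at every free position of the outer ring.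

B: Then two things are open. How high is the barrier in each member? And which other quantity changes from member to member along with it?

A: Barriers, then. Unless the sentence names something else, read every energy as electronic energy at ωB97M-V/def2-TZVP on geometries from B3LYP-D3(BJ)/def2-SVP in the gas phase and every barrier as measured from the reactant at its lowest located minimum. Set the phenoxy member beside the 3-cyanophenyl member, and the barrier in electronic energy above the reactant at its lowest located minimum at ωB97M-V/def2-TZVP//B3LYP-D3(BJ)/def2-SVP in the gas phase for the phenoxy member, 44.9 kcal/mol, is higher than that for the 3-cyanophenyl member, 43.2 kcal/mol.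

B: The members with bromine and with the saturated ring?

A: For that pair, the barrier in electronic energy above the reactant at its lowest located minimum at ωB97M-V/def2-TZVP//B3LYP-D3(BJ)/def2-SVP in the gas phase for the 4-bromophenyl member, 43.7 kcal/mol, is lower than that for the cyclopropyl member, 44.9 kcal/mol.

B: And the two with fluorine on the outer ring?

A: Here the barrier in electronic energy above the reactant at its lowest located minimum at ωB97M-V/def2-TZVP//B3LYP-D3(BJ)/def2-SVP in the gas phase for the pentafluorophenyl member, 42.7 kcal/mol, and that for the 3,5-difluorophenyl member, 43.3 kcal/mol, are about the same.

B: One member remains, the one with chlorine.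

A: The calculation gives a barrier for the 2-chlorophenyl member of 43.9 kcal/mol in electronic energy above the reactant at its lowest located minimum at ωB97M-V/def2-TZVP//B3LYP-D3(BJ)/def2-SVP in the gas phase.

B: How wide is the whole set?

A: The computed barriers span a range of 2.2 kcal/mol between the lowest and the highest value of the barrier in electronic energy above the reactant at its lowest located minimum at ωB97M-V/def2-TZVP//B3LYP-D3(BJ)/def2-SVP in the gas phase in the series.

B: Take one other quantity at a time. What about the energy of the overall change, from reactant to product?

A: Here it is member by member: in rising order of the reaction energy in electronic energy between the reactant and the product, each at its lowest located minimum at ωB97M-V/def2-TZVP//B3LYP-D3(BJ)/def2-SVP in the gas phase: the phenoxy member, -12.6 kcal/mol, and the cyclopropyl member, -12.4 kcal/mol, and the 3,5-difluorophenyl member, -12.1 kcal/mol, and the 3-cyanophenyl member, -12.1 kcal/mol, and the 4-bromophenyl member, -12.1 kcal/mol, and the pentafluorophenyl member, -12.0 kcal/mol, and the 2-chlorophenyl member, -11.9 kcal/mol, about the same.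

B: Now the transition state. How far have the bonds come?

A: The bond orders are of Wiberg's kind, in the IAO basis and the charges are IAO charges, at B3LYP-D3(BJ)/def2-SVP. In the calculation, the transition state is central in all seven members.

B: What of the two bonds at C6, member by member?

A: C6-O5 and C6-S8 are about equally far along at the transition state of the phenoxy member, and C6-O5 and C6-S8 are about equally far along at the transition state of the cyclopropyl member. Likewise, at the transition state of the 4-bromophenyl member, C6-O5 and C6-S8 are about equally far along. Also, C6-O5 and C6-S8 are about equally far along at the transition state of the 2-chlorophenyl member.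

B: What are the distances themselves?

A: The optimised structures have 2.30 Å for C6-S8 and 1.87 Å for C6-O5 at the transition state of the phenoxy member, 2.31 Å for C6-S8 and 1.88 Å for C6-O5 at the transition state of the cyclopropyl member and 2.29 Å for C6-S8 and 1.87 Å for C6-O5 at the transition state of the 2-chlorophenyl member. Next come 2.28 Å for C6-S8 and 1.86 Å for C6-O5 at the transition state of the 4-bromophenyl member, 2.28 Å for C6-S8 and 1.86 Å for C6-O5 at the transition state of the 3-cyanophenyl member and 2.28 Å for C6-S8 and 1.86 Å for C6-O5 at the transition state of the 3,5-difluorophenyl member. The remaining structure has 2.27 Å for C6-S8 and 1.85 Å for C6-O5 at the transition state of the pentafluorophenyl member.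

B: One more quantity: the charge on the sulfur that takes up the ring. What does it come to in each member?

A: The transition states hold S8 with a charge of -0.04 e at the transition state of the phenoxy member, S8 with a charge of -0.05 e at the transition state of the cyclopropyl member and S8 with a charge of -0.04 e at the transition state of the 2-chlorophenyl member. Next come S8 with a charge of -0.03 e at the transition state of the 4-bromophenyl member, S8 with a charge of -0.03 e at the transition state of the 3-cyanophenyl member and S8 with a charge of -0.03 e at the transition state of the 3,5-difluorophenyl member. The remaining structure has S8 with a charge of -0.02 e at the transition state of the pentafluorophenyl member.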